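How high is the barrier of this step, when one saddle point seems to carry several different numbers?

Begin with the drawing: `Br[C:3]([CH:1]=[CH2:6])=[CH2:9].O=[N+]([O-])/[CH:4]=[CH:7]/C(F)(F)F>>O=[N+]([O-])[C@H:4]1[CH2:6][CH:1]=[C:3](Br)[CH2:9][C@@H:7]1C(F)(F)F`. C3 carries the bromine and sits between C1 and the methylene end C9. C1 is joined to the other methylene end, C6. On the other molecule, C4 carries the nitro group and C7 carries the trifluoromethyl group. The new bonds C6-C4 and C9-C7 form, C4-C7, C1-C6 and C3-C9 drop to single bonds, and C1-C3 rises to a double bond. The drawn product holds a ring of six carbons.

As drawn, from left to right, this step is a Diels-Alder reaction.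

What might one guess from these structures alone? The forecaster reasoned that the nitro group would lower the barrier, and that the size of the trifluoromethyl group and the unsubstituted diene end would keep it from being very low. The reaction energy should be negative. The forecaster reasoned that two pi bonds would become two sigma bonds, and that lost conjugation in the nitro-bearing alkene would offset part of that.

Now we need a convention. The setting, unless another is named: electronic energy, ωB97M-V/def2-TZVP//B3LYP-D3(BJ)/def2-SVP, the gas phase, with a barrier measured from the separated molecules.

With that convention the calculation gives a 12.9 kcal/mol barrier at ωB97M-V/def2-TZVP//B3LYP-D3(BJ)/def2-SVP in the gas phase, in electronic energy, above the separated molecules. On the height of the climb: the blind forecast of 22.0 kcal/mol for the barrier in electronic energy above the separated molecules at ωB97M-V/def2-TZVP//B3LYP-D3(BJ)/def2-SVP in the gas phase came out 9.1 kcal/mol too high.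

Keep the same zero and change the kind of energy, one step at a time. Zero-point energy brings a 14.6 kcal/mol barrier at ωB97M-V/def2-TZVP//B3LYP-D3(BJ)/def2-SVP in the gas phase, in electronic energy with zero-point energy, above the separated molecules. Enthalpy comes with a 13.8 kcal/mol barrier at ωB97M-V/def2-TZVP//B3LYP-D3(BJ)/def2-SVP in the gas phase, in enthalpy, above the separated molecules. The free energy shows a 28.8 kcal/mol barrier at ωB97M-V/def2-TZVP//B3LYP-D3(BJ)/def2-SVP in the gas phase, in free energy (harmonic, 1 atm), above the separated molecules. At the other standard state the figure is a 27.0 kcal/mol barrier at ωB97M-V/def2-TZVP//B3LYP-D3(BJ)/def2-SVP in the gas phase, in free energy (harmonic, 1 M), above the separated molecules.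

One more choice concerns the soft vibrations. Grimme's treatment of low modes gives each vibration an entropy between that of a harmonic oscillator and that of a free rotor, closer to the rotor the softer the vibration, while zero-point energy and enthalpy stay harmonic. That treatment delivers a 29.4 kcal/mol barrier at ωB97M-V/def2-TZVP//B3LYP-D3(BJ)/def2-SVP in the gas phase, in free energy (low modes after Grimme, 1 atm), above the separated molecules. Its partner at the other standard state is a 27.5 kcal/mol barrier at ωB97M-V/def2-TZVP//B3LYP-D3(BJ)/def2-SVP in the gas phase, in free energy (low modes after Grimme, 1 M), above the separated molecules.

Next, ask where the count starts. The two partners can meet in a complex, and that complex offers a second zero. From this zero the calculation reports a 15.9 kcal/mol barrier at ωB97M-V/def2-TZVP//B3LYP-D3(BJ)/def2-SVP in the gas phase, in electronic energy, above the complex of the two partners. The low-mode treatment gives a 19.1 kcal/mol barrier at ωB97M-V/def2-TZVP//B3LYP-D3(BJ)/def2-SVP in the gas phase, in free energy (low modes after Grimme, 1 atm), above the complex of the two partners.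

Last, look at where the step leads. The step has a reaction energy of -48.9 kcal/mol at ωB97M-V/def2-TZVP//B3LYP-D3(BJ)/def2-SVP in the gas phase, in electronic energy, between the minima at the two ends of the path. The geometry's own method has a reaction energy of -46.5 kcal/mol at B3LYP-D3(BJ)/def2-SVP in the gas phase, in electronic energy, between the minima at the two ends of the path. The separated molecules give a reaction energy of -55.2 kcal/mol at ωB97M-V/def2-TZVP//B3LYP-D3(BJ)/def2-SVP in the gas phase, in electronic energy, between the separate, relaxed molecules of the two sides. The blind forecast of -38.0 kcal/mol for the reaction energy in electronic energy between the separate, relaxed molecules of the two sides at ωB97M-V/def2-TZVP//B3LYP-D3(BJ)/def2-SVP in the gas phase came out 17.2 kcal/mol too high.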